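`OC[OH:9].N[N:3]=[O:4]`

Before any barrier is quoted, what has to happen to the atoms? N3-O9 forms and O4-H9 forms, while O9-H9 breaks. The drawn structures also show that the double bond N3-O4 drops to a single bond. The two starting molecules are `OC[OH:9]` and `N[N:3]=[O:4]`, and the one product is `N[N:3]([OH:4])[O:9]CO`. The whole change reads `OC[OH:9].N[N:3]=[O:4]>>N[N:3]([OH:4])[O:9]CO`.

What does the saddle point look like? O9 carries H9 at the start, H9 goes to O4, O4 is bonded to N3, and N3 takes O9. At the saddle point the reacting atoms N3, O4, H9 and O9 close a ring of four atoms. The saddle point and the minima on both sides of it were optimised at B3LYP-D3(BJ)/def2-SVP in the gas phase; each further level is a single point on those structures.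

A barrier is a number at some level, and a sceptic asks what has to be fixed before one is named. The convention comes now: what follows is electronic energy at B3LYP-D3(BJ)/def2-SVP in the gas phase wherever nothing else is named, with each barrier counted from the separated molecules.

How does the barrier respond when the level is exchanged and the structures are kept? What is the share of the dispersion term? Which way does each of the two levels with the other basis set move the number, and by how many units?

The dispersion term is taken up at the start: at B3LYP-D3(BJ)/def2-SVP, in electronic energy, the D3(BJ) dispersion term lowers the barrier, counted from the separated molecules, by 3.5 kcal/mol. Next in the order of names, set against B3LYP-D3(BJ)/def2-SVP, M06-2X/def2-TZVP//B3LYP-D3(BJ)/def2-SVP raises the barrier, counted from the separated molecules, by 8.7 kcal/mol, both in electronic energy in the gas phase. For the remaining level, set against B3LYP-D3(BJ)/def2-SVP, ωB97M-V/def2-TZVP//B3LYP-D3(BJ)/def2-SVP raises the barrier, counted from the separated molecules, by 7.8 kcal/mol, both in electronic energy in the gas phase.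

With the shifts told, what are the heights themselves? The geometry's own level yields a barrier of 39.4 kcal/mol in electronic energy above the separated molecules at B3LYP-D3(BJ)/def2-SVP in the gas phase. With the dispersion term left out, the calculation finds a barrier of 42.9 kcal/mol in electronic energy above the separated molecules at B3LYP/def2-SVP//B3LYP-D3(BJ)/def2-SVP in the gas phase. The same climb comes out as a barrier of 48.1 kcal/mol in electronic energy above the separated molecules at M06-2X/def2-TZVP//B3LYP-D3(BJ)/def2-SVP in the gas phase. The closing entry of the series is a barrier of 47.2 kcal/mol in electronic energy above the separated molecules at ωB97M-V/def2-TZVP//B3LYP-D3(BJ)/def2-SVP in the gas phase.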